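Let us begin with what the board shows: which groups sit on or next to the reacting atoms. Here is the cyano member as drawn, `C[C:4](=[CH2:8])[C-:3](C#N)[N+:1](C)=[CH2:7]>>C[C:4]1=[C:3](C#N)[N:1](C)[CH2:7][CH2:8]1`, and here is the dimethoxymethyl reactant, `COC(OC)[C-:3]([C:4](C)=[CH2:8])[N+:1](C)=[CH2:7]`. The two members differ in one group, and that group stands on C3. We read the same skeleton in both. C3 is bonded to N1 and to C4, C7 is the methylene end on N1, and C8 is the methylene end on C4.

Now we follow the drawing. C7-C8 forms. N1-C7 drops to a single bond. C4-C8 drops to a single bond. C3-C4 rises to a double bond. The product `C[C:4]1=[C:3](C#N)[N:1](C)[CH2:7][CH2:8]1` carries a five-membered ring. The varied group therefore sits on an atom that forms no new bond to a neighbour, two bonds from each end of C7-C8, and the bond from that atom to C4 changes as drawn.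

That leaves us some questions. What does the change of group do to the barrier? How far has the new bond come at each transition state, and what charge do its two ends carry? Where does each step end?

The setting, unless another is named: electronic energy, ωB97M-V/def2-TZVP//B3LYP-D3(BJ)/def2-SVP, the gas phase, with a barrier measured from the reactant at its lowest located minimum. In the calculation, from the dimethoxymethyl member to the cyano member the barrier in electronic energy above the reactant at its lowest located minimum at ωB97M-V/def2-TZVP//B3LYP-D3(BJ)/def2-SVP in the gas phase goes up by 5.3 kcal/mol, from 7.1 kcal/mol to 12.4 kcal/mol.

We now look at the two saddle points. The bond orders are of Wiberg's kind, in the IAO basis and the charges are IAO charges, at B3LYP-D3(BJ)/def2-SVP. Placing each one on its path, the transition state is early in both members.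

Our next question goes to the forming bond C7-C8: what share of its change has it made, and what charge stands on C8? For those two, the two members are about the same in the share of its change in bond order that C7-C8 has made and the charge on C8, all at the transition state.

Then we turn to the other end of the new bond, C7, the carbon bonded to N1. In the optimised structures, the charge on C7 at the transition state of the cyano member, -0.21 e, is more positive than that at the transition state of the dimethoxymethyl member, -0.25 e.

Where does each step end, once the ring has closed? On the product side, the reaction energy in electronic energy between the reactant and the product, each at its lowest located minimum at ωB97M-V/def2-TZVP//B3LYP-D3(BJ)/def2-SVP in the gas phase for the dimethoxymethyl member, -49.6 kcal/mol, is lower than that for the cyano member, -41.7 kcal/mol.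

One more look at the barriers remains, this time at the level used for the geometries. The barrier in electronic energy above the reactant at its lowest located minimum at B3LYP-D3(BJ)/def2-SVP in the gas phase for the dimethoxymethyl member, 7.5 kcal/mol, is lower than that for the cyano member, 12.4 kcal/mol.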